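`CO[C:7]1=[N:2][C@H:6](c2cccc([N+](=O)[O-])c2)[CH2:8]1>>CO[C:7](/[N:2]=[CH:6]/c1cccc([N+](=O)[O-])c1)=[CH2:8]`

`CO[C:7]1=[N:2][C@H:6](C2OCCO2)[CH2:8]1>>CO[C:7](/[N:2]=[CH:6]/C1OCCO1)=[CH2:8]`

The two reactions drawn here belong to one class: read from left to right, each is a four-electron ring opening of a 1-azetine.

The 3-nitrophenyl member and the 1,3-dioxolan-2-yl member share one core: a four-membered ring of three carbons and one nitrogen, with a methoxy group on a ring carbon. In that core C7 carries the methoxy group and is double-bonded to N2; N2 is singly bonded to C6, C6 to the methylene carbon C8, and C8 to C7. C6 is a stereocentre bearing one hydrogen and the varied group. In both reactions C8-C6 breaks, and no new bond forms between atoms that were apart. C7-N2 drops to a single bond, C8-C7 rises to a double bond, and N2-C6 rises to a double bond. The one change from member to member is the group on C6, which stands directly on an atom that loses a bond. In the 3-nitrophenyl member that group is a benzene ring with a nitro group meta to the point of attachment. The 1,3-dioxolan-2-yl group is a saturated five-membered ring holding two oxygen atoms, attached through the carbon between them. Each product is an open chain running C8, C7, N2, C6: a terminal methylene C8 double-bonded to C7, which keeps the methoxy group, and an imine carbon C6 bearing one hydrogen and the varied group. The stereocentre at C6 is gone from both products.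

Which barrier is the lower is said only for gaps over 1.0 kcal/mol; a barrier means, for both members, the height above the reactant at its lowest located minimum; the geometries come from B3LYP-D3(BJ)/def2-SVP for both kinds of energy, the harmonic frequencies from the same level; every barrier below is computed at B3LYP-D3(BJ)/def2-SVP in the gas phase; the free energies are for 298.15 K, each molecule taken as an ideal gas at 1 atm.

In electronic energy, the 3-nitrophenyl member has a barrier of 29.5 kcal/mol and the 1,3-dioxolan-2-yl member one of 38.1 kcal/mol; between the two lies a gap of 8.6 kcal/mol, the 3-nitrophenyl member being the lower.

The 3-nitrophenyl member comes to a barrier of 28.2 kcal/mol in free energy, the 1,3-dioxolan-2-yl member to one of 35.6 kcal/mol; the 3-nitrophenyl member's is the lower by 7.4 kcal/mol.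

The barriers move by -1.3 kcal/mol for the 3-nitrophenyl member and by -2.5 kcal/mol for the 1,3-dioxolan-2-yl member between electronic energy and free energy; taken as the 1,3-dioxolan-2-yl member's barrier less the 3-nitrophenyl member's, the gap is +8.6 kcal/mol in electronic energy and +7.4 kcal/mol in free energy, a move of 1.2 kcal/mol.

Over 399 counted pairs, made of 336 reactions of this class, by size, the median move is 1.6 kcal/mol for a barrier and 0.3 kcal/mol for a gap, and eight gaps of ten move by 0.7 kcal/mol or less; counted over the 266 pairs whose gap is called in electronic energy: the same order in free energy in 251, the other order in none, too close to call in 15; this pair is among those counted.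

Where a further pair of the class comes in, the gap in free energy is usually found within 0.7 kcal/mol of the gap in electronic energy; the barriers themselves move at least twice as far: 1.6 kcal/mol in the median against 0.3 kcal/mol; the 0.7 kcal/mol comes from the spread of the gaps' moves and holds nothing of the error of the harmonic treatment.

This pair's gap moves by 1.2 kcal/mol, beyond the 0.7 kcal/mol that eight of ten keep; the order of the two holds, with the 3-nitrophenyl member the lower in electronic energy as in free energy.

How often such an estimate holds was counted on some computed cases of the class; for further cases it may hold less often.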